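In `C=[C:5]([O:3]C)/[CH:7]=[CH:4]\N>>C=[C:5]=[CH:7][C@@H:4](N)[O:3]C`, a methoxy group sits on C5 through O3, with a terminal methylene group as the neighbour of C5, while C4 bears an amino group and one hydrogen, and C7 between them bears one hydrogen. The steps classed with this one are steps that start from one molecule, taken from two public data sets and computed anew; they share one pattern of bonds with it: a carbon-oxygen bond forms, a carbon-oxygen bond breaks, a carbon-carbon single bond becomes a double bond and a carbon-carbon double bond becomes a single bond. The sorting looks at the changing bonds and at which of them share an atom, at nothing beyond in the molecule; the members hold up to 10 non-hydrogen atoms.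

The reactant is an open-chain diene: the methylene carbon is double-bonded to C5, C5 is singly bonded to C7, and C7 is double-bonded to C4. As drawn, the amino group and C5 stand cis across the C7-C4 double bond. The oxygen O3 makes the C5 end an enol ether, and the nitrogen makes the C4 end an enamine. In the step, O3 passes from one end of the three-carbon unit C5, C7, C4 to the other: the C5-O3 bond breaks and the C4-O3 bond forms. The C7-C4 bond drops to a single bond, and the C5-C7 bond rises to a double bond. At the saddle point, O3, C5, C7 and C4 make a ring of four atoms. The product is an allene, with C5 now double-bonded to the methylene carbon and to C7; C4 is a stereocentre bearing hydrogen, the amino group and the methoxy group.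

Geometries from B3LYP-D3(BJ)/def2-SVP; on them electronic energies in the gas phase, barriers from the minimum at the reactant end of the path. This step's barrier reads 73.6 kcal/mol at B3LYP-D3(BJ)/def2-SVP and 74.3 kcal/mol at ωB97M-V/def2-TZVP, a move by +0.7 kcal/mol. Among the 302 steps of its class computed alike the median move is +0.7 kcal/mol; between -1.5 kcal/mol and +4.4 kcal/mol lie eight of ten: this step lies inside that span. The class's median move, +0.7 kcal/mol, is smaller than the allowance, so it is the allowance that counts; the barrier at ωB97M-V/def2-TZVP of a next step computed alike is estimated by its barrier at B3LYP-D3(BJ)/def2-SVP with the class's median added, give or take 3.7 kcal/mol: it held in eight of ten or more of these steps. Left as it stands, this step's 73.6 kcal/mol at B3LYP-D3(BJ)/def2-SVP lies 0.7 kcal/mol from its barrier at ωB97M-V/def2-TZVP; adding the median gives 74.3 kcal/mol and leaves 0.0 kcal/mol: within the allowance. This step is one of the 302 steps counted.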